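Which bonds change in `C[C@@H:8]1[CH:9]=[C:3](OC(F)(F)F)[CH2:6][N:4]=[N:7]1>>C/[CH:8]=[CH:9]\[C:3](OC(F)(F)F)=[CH2:6].[N:4]#[N:7]`, how high is the barrier, and how far does that number depend on the level of theory?

Let us take the bonds in turn, reading them off the drawing. C8-N7 breaks, and C6-N4 breaks. Those are the two bonds lost, and no pair of atoms that was unbonded on the left becomes bonded on the right. The remaining changes are changes of order. C8-C9 rises to a double bond, C3-C6 rises to a double bond, and C9-C3 drops to a single bond. N4-N7, a double bond in the ring, ends as the triple bond of the departing nitrogen molecule. The ring on the left has six members, with the methyl group on C8 and the trifluoromethoxy group on C3. Those two groups stay in place on the open chain.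

The step drawn here, read from left to right, is a retro-Diels-Alder loss of dinitrogen from a 3,6-dihydropyridazine to a diene.

Now to the energies. The saddle point and the minima on both sides were optimised at B3LYP-D3(BJ)/def2-SVP, in gas phase. Every other level we meet here is a single point on those same geometries. That leaves two open questions: what height does each level give, and what reaction energy?

One convention comes before any energy: unless something else is named, an energy here is an electronic energy at B3LYP-D3(BJ)/def2-SVP in the gas phase, and a barrier is counted from the reactant at its lowest located minimum. For this step, the calculation finds a barrier of 12.4 kcal/mol in electronic energy above the reactant at its lowest located minimum at B3LYP-D3(BJ)/def2-SVP in the gas phase. The whole reaction, from the ring to the diene and dinitrogen, comes out with a reaction energy of -31.4 kcal/mol in electronic energy between the separate, relaxed molecules of the two sides at B3LYP-D3(BJ)/def2-SVP in the gas phase.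

Next, keep the same functional name and change the basis set: what does B3LYP-D3(BJ)/6-31G(d) give? On those same geometries, the calculation yields a barrier of 11.4 kcal/mol in electronic energy above the reactant at its lowest located minimum at B3LYP-D3(BJ)/6-31G(d)//B3LYP-D3(BJ)/def2-SVP in the gas phase. For the overall reaction it yields a reaction energy of -29.8 kcal/mol in electronic energy between the separate, relaxed molecules of the two sides at B3LYP-D3(BJ)/6-31G(d)//B3LYP-D3(BJ)/def2-SVP in the gas phase.

Then we turn to another functional with another basis set, M06-2X/def2-TZVP. Here the saddle point stands at a barrier of 15.4 kcal/mol in electronic energy above the reactant at its lowest located minimum at M06-2X/def2-TZVP//B3LYP-D3(BJ)/def2-SVP in the gas phase. The two sides of the reaction are separated by a reaction energy of -36.1 kcal/mol in electronic energy between the separate, relaxed molecules of the two sides at M06-2X/def2-TZVP//B3LYP-D3(BJ)/def2-SVP in the gas phase. Now place this barrier beside the one from the geometry's own level. Set against B3LYP-D3(BJ)/def2-SVP, M06-2X/def2-TZVP//B3LYP-D3(BJ)/def2-SVP raises the barrier, counted from the reactant at its lowest located minimum, by 3.0 kcal/mol, both in electronic energy in the gas phase.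

One level remains on those same geometries. There the saddle point stands at a barrier of 16.4 kcal/mol in electronic energy above the reactant at its lowest located minimum at ωB97X-D/6-311+G(d,p)//B3LYP-D3(BJ)/def2-SVP in the gas phase. For the overall reaction, the calculation gives a reaction energy of -32.4 kcal/mol in electronic energy between the separate, relaxed molecules of the two sides at ωB97X-D/6-311+G(d,p)//B3LYP-D3(BJ)/def2-SVP in the gas phase. One more look back at the geometry's own level completes the set. Set against B3LYP-D3(BJ)/def2-SVP, ωB97X-D/6-311+G(d,p)//B3LYP-D3(BJ)/def2-SVP raises the barrier, counted from the reactant at its lowest located minimum, by 4.0 kcal/mol, both in electronic energy in the gas phase.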